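`O=[S@@:7]1[CH2:3][C:5](c2ccco2)=[CH:1][CH2:2][O:6]1`

Start with the ring. It has six atoms: S7, C3, C5, C1, C2 and O6, in that order, with O6 closing back onto S7. S7 stands between C3 and O6 and holds one more oxygen outside the ring, doubly bonded. C5 holds the furan ring, attached through the furan carbon next to the furan oxygen, and is joined to C1 by the only carbon-carbon double bond of the six-membered ring. C3 and C2 are methylene carbons: C3 lies between S7 and C5, C2 between C1 and O6. C1 has one hydrogen.

The step as drawn: `O=[S@@:7]1[CH2:3][C:5](c2ccco2)=[CH:1][CH2:2][O:6]1>>O=[S:7]=[O:6].c1coc([C:5](=[CH2:3])[CH:1]=[CH2:2])c1`. As drawn, from left to right, this step is a retro-hetero-Diels-Alder loss of sulfur dioxide from a sultine to a diene.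

Note to self, reading the two sides against each other: two bonds break, C3-S7 and C2-O6. No bond forms between atoms that were apart in the ring. S7 and O6 leave as one unit, and with the outer oxygen they make sulfur dioxide, so O6-S7 rises to a double bond. The four carbons C3, C5, C1 and C2 stay in one open chain. C3-C5 rises to a double bond, C1-C2 rises to a double bond, and C5-C1 drops to a single bond. The furan ring stays on C5, so the organic fragment is a diene with C3 and C2 as its two terminal methylene ends.

The structures settle the bookkeeping and nothing more, so on to the path. Convention for these notes: what follows is electronic energy at B3LYP-D3(BJ)/def2-SVP in the gas phase wherever nothing else is named, with each barrier counted from the minimum at the reactant end of the path. This step's numbers are for its exo transition state, which lies above the endo one. For the bonds, the charges are IAO charges and the bond orders are of Wiberg's kind, in the IAO basis.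

Where does the transition state lie? In the calculation, the transition state lies at 38% of the stretch of the path in which the bonds change. How high is that saddle point? The climb comes out as a barrier of 17.4 kcal/mol in electronic energy above the minimum at the reactant end of the path at B3LYP-D3(BJ)/def2-SVP in the gas phase. Beside it stands a barrier of 22.1 kcal/mol in electronic energy above the minimum at the reactant end of the path at ωB97M-V/def2-TZVP//B3LYP-D3(BJ)/def2-SVP in the gas phase. How far have the two breaking bonds moved at the saddle point, going by bond order? The two breaking bonds have made 53% of their change in bond order at the transition state, on average: by that measure (under 40% early, over 60% late) it is central; where it lies on the way, in per cent of the stretch, is another measure. Along the path the bonds change in one stage.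

Now the other side of the saddle point, where C3-S7 and C2-O6 are the two bonds to look at. 49% into the stretch of the path in which the bonds change, the electronic energy at B3LYP-D3(BJ)/def2-SVP in the gas phase stands at 16.2 kcal/mol above the minimum at the reactant end of the path; C3-S7 is 2.30 Å long (bond order 0.36), C2-O6 is 2.16 Å long (0.22). C3 and C2 stay the atoms to watch. 98% into that stretch the energy stands at 8.1 kcal/mol; C3-S7 is 2.70 Å long (bond order 0.12), C2-O6 is 2.73 Å long (0.04). At 98% of that stretch the path is not yet at its end: the energy there lies 2.6 kcal/mol above the minimum at the product end of the path. For the step as a whole there is a reaction energy in electronic energy between the minima at the two ends of the path at B3LYP-D3(BJ)/def2-SVP in the gas phase that comes to 5.5 kcal/mol.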